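`c1(c(cc(C(=O)[O:8][C@H:7]2[CH2:4][N:6]([CH2:3]C)[CH2:2][CH2:1][CH2:5]2)c(c1)OC)Cl)N`

Both sides of this step hold the same bonds and the same configuration at C7, with no atom changing partner. We draw the molecule once: `c1(c(cc(C(=O)[O:8][C@H:7]2[CH2:4][N:6]([CH2:3]C)[CH2:2][CH2:1][CH2:5]2)c(c1)OC)Cl)N`. We read the moving part as C2-C1-C5-C7-C4-N6, the whole six-membered ring, which carries the ethyl group on N6 and the ester oxygen O8 on C7. The motion is a piperidine ring moving out of its chair. The aromatic ring hangs from O8 through the carbonyl group, outside the moving part. The source of the energies and coordinates is the neural network potential OrbMol v2.

The forecaster, given only the drawing and the motion, judged the starting chair unusually strained. N6 and C7 were separated only by C4, which put the ethyl group and O8 on the same ring face, roughly parallel, with C3 and O8 pressed together and the nitrogen lone pair pointing outward. Some relief was credited to the small oxygen and to the ethyl group turning its terminal methyl away from the ring. For the climb, the forecaster took the plain six-membered ring as a yardstick and trimmed it a little for the cheaper torsions about the carbon-nitrogen bonds. As the ring flattened around C4, the axial groups were expected to splay apart and release part of the starting strain before the top, which pulled the forecast barrier down further. In the twist-boat most of the contact was thought to be gone, leaving the end only a little above the start. The aromatic ester was cast as a spectator, keeping its planar arrangement and merely swinging outward with O8.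

In the chair, O8 on C7 is axial and C3 on N6 is axial. The path starts from this chair, which need not be the lower one. From the chair the ring goes over to a twist-boat. In the chair the angle sum at N6 is about 340°, at the top 337°, in the twist-boat about 340°. The ring's puckering amplitude moves from 0.54 Å through 0.55 Å at the top to 0.74 Å. We turn now to the energies on the board. Values are gas-phase electronic energy, counted from the starting minimum, where nothing else is named. The ring makes a climb of 9.2 kcal/mol in electronic energy to the saddle point and pays 9.4 kcal/mol as the free energy of activation at 298 K (Grimme's treatment of low modes). One starting conformer lies behind the barrier. The step ends 5.6 kcal/mol above its start in electronic energy. In free energy at 298 K the end lies at 5.4 kcal/mol against the start. We also read off a barrier of 3.6 kcal/mol in electronic energy for the way back. We set the forecast beside these figures. The forecast of 8.0 kcal/mol for the barrier in electronic energy turned out 1.2 kcal/mol too low. The forecast of 2.5 kcal/mol for the end minus the start in electronic energy came out 3.1 kcal/mol too low. The potential aims to copy ωB97M-V in def2-TZVPD. We stay with this path on the board. Other ways out of this chair, and the other chair, were not computed.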